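Notes to self, one step, read off the drawing: `Fc1cccc([C:7]2=[C:2](C(F)(F)F)[C@@H:5]3CC[C@H:4]2[C:3]3=[O:8])c1>>[O+:8]#[C-:3].Fc1cccc([C:7]2=[CH:4]CC[CH:5]=[C:2]2C(F)(F)F)c1`.

C7 carries the meta-fluorophenyl group and C2 carries the trifluoromethyl group, and these two carbons share the double bond of the reactant. Right next to them stand the two bridgeheads: C4 is bonded to C7, and C5 is bonded to C2. Each bridgehead bears one hydrogen and one methylene carbon of the two-carbon bridge, and each is also bonded to C3, the ketone carbon, whose oxygen is O8.

Ring count: C7, C2, C5, the two methylene carbons and C4 make a six-membered ring. C3 spans that ring as a one-carbon bridge between C4 and C5, so its two carbon neighbours are both bridgeheads.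

Now the right-hand side. One product is carbon monoxide, `[C-:3]#[O+:8]`, and the other is a cyclohexadiene, `Fc1cccc([C:7]2=[CH:4]CC[CH:5]=[C:2]2C(F)(F)F)c1`. So the whole carbonyl bridge leaves: C4-C3 breaks and C5-C3 breaks, and C3 departs still bonded to O8. Two bonds break and no new bond joins atoms that were apart. The six ring atoms all stay. The ring trades its one double bond for two, one between C4 and C7 and one between C2 and C5, and the link between C7 and C2 becomes the central single bond of the diene. C7 and C2 keep their groups and are the inner carbons of the diene, while C4 and C5 are its end carbons, each with one hydrogen. The two methylene carbons take no part in the bond changes.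

So the question for the calculation: how high is the saddle point for shedding this bridge?

Each number in a solvent rests on single points at the gas-phase geometries, in electronic energy at B3LYP-D3(BJ)/def2-SVP, and is set against the gas phase; the barrier is counted from the minimum at the reactant end of the path; up to 0.5 kcal/mol counts as about the same.

The loss of the carbonyl bridge has a barrier of 35.2 kcal/mol in the gas phase.

In the conductor-like model acetonitrile raises the barrier by 1.3 kcal/mol and toluene raises it by 0.8 kcal/mol.

In SMD acetonitrile raises the barrier by 2.5 kcal/mol and toluene raises it by 2.1 kcal/mol.

For toluene SMD leaves the barrier 1.3 kcal/mol above the conductor-like model's, the larger of the two gaps between the models.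

Charges are IAO charges.

The labelled atoms are the ketone carbon C3 with its oxygen O8, the bridgeheads C4 and C5, and the ring carbons C7 and C2: C4-C3 breaks, C5-C3 breaks, C4-C7 rises to a double bond, C2-C5 rises to a double bond, C3-O8 rises to a triple bond, and C7-C2 drops to a single bond.

The labelled atoms bear 0.44 e less charge, whatever its sign, at the transition state than at the reactant end of the path.

Take 100 steps computed alike whose labelled atoms bear over 0.10 e less charge, signs aside, at the transition state: acetonitrile in the conductor-like model lowers the barrier in 31 of them, leaves it about the same in 35 and raises it in 34; this step is among the 34 with the higher barrier; in SMD acetonitrile raises this step's barrier.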